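`COC/[CH:3]=[CH:8]\[CH2:2][O:9][CH:4]=[CH2:5]`

Let us start with the bonds. C5-C3 forms and O9-C2 breaks, and these are the one bond made and the one bond broken in this step. We draw the reactant `COC/[CH:3]=[CH:8]\[CH2:2][O:9][CH:4]=[CH2:5]` and see a vinyl ether: O9 carries the vinyl group through C4, and C4 is doubly bonded to the methylene end C5. On its other side O9 holds the methylene C2, which leads to the alkene carbons C8 and C3; C3 bears the methoxymethyl group. In the product `COC[C@H:3]([CH2:5][CH:4]=[O:9])[CH:8]=[CH2:2]` the remaining changes can be read off the drawing. C4-O9 rises to a double bond, which gives the aldehyde. C2-C8 rises to a double bond, which gives the terminal vinyl group. C5-C4 drops to a single bond. C8-C3 drops to a single bond, and C3 becomes a stereocentre with four different neighbours. At the saddle point the reacting atoms form a ring of six atoms, and its shape is a chair.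

Now we need an energy, and for that a convention: the level is B3LYP-D3(BJ)/def2-SVP in the gas phase and the energies are given in electronic energy, unless something else is named; a barrier is counted from the reactant at its lowest located minimum. How high is the climb to this chair? For the geometry's own level we write down a 28.2 kcal/mol barrier in electronic energy above the reactant at its lowest located minimum at B3LYP-D3(BJ)/def2-SVP in the gas phase. What does the product side return? We note a reaction energy in electronic energy between the separate, relaxed molecules of the two sides at B3LYP-D3(BJ)/def2-SVP in the gas phase that comes to -17.7 kcal/mol.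

What do the other levels make of the same step? We begin by taking away the dispersion term, which leaves a 31.2 kcal/mol barrier in electronic energy above the reactant at its lowest located minimum at B3LYP/def2-SVP//B3LYP-D3(BJ)/def2-SVP in the gas phase. Put as a shift, at B3LYP-D3(BJ)/def2-SVP, in electronic energy, the D3(BJ) dispersion term lowers the barrier, counted from the reactant at its lowest located minimum, by 2.9 kcal/mol.

Next we change the level by name and keep the structures. The calculation yields a 33.9 kcal/mol barrier in electronic energy above the reactant at its lowest located minimum at M06-2X/6-31G(d)//B3LYP-D3(BJ)/def2-SVP in the gas phase. Against our starting number, in electronic energy in the gas phase, the change from B3LYP-D3(BJ)/def2-SVP to M06-2X/6-31G(d)//B3LYP-D3(BJ)/def2-SVP raises the barrier, counted from the reactant at its lowest located minimum, by 5.6 kcal/mol. With the other basis set under the same name we have a 33.1 kcal/mol barrier in electronic energy above the reactant at its lowest located minimum at M06-2X/6-311+G(d,p)//B3LYP-D3(BJ)/def2-SVP in the gas phase. Here, in electronic energy in the gas phase, the change from B3LYP-D3(BJ)/def2-SVP to M06-2X/6-311+G(d,p)//B3LYP-D3(BJ)/def2-SVP raises the barrier, counted from the reactant at its lowest located minimum, by 4.9 kcal/mol.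

Two levels remain on our board. For one of them, in electronic energy in the gas phase, the change from B3LYP-D3(BJ)/def2-SVP to ωB97X-D/def2-TZVP//B3LYP-D3(BJ)/def2-SVP raises the barrier, counted from the reactant at its lowest located minimum, by 5.3 kcal/mol. For the other, in electronic energy in the gas phase, the change from B3LYP-D3(BJ)/def2-SVP to ωB97M-V/def2-TZVP//B3LYP-D3(BJ)/def2-SVP raises the barrier, counted from the reactant at its lowest located minimum, by 4.7 kcal/mol.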